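In `O=[C:8]1[CH:5]=[CH:6][C@@:1]1(F)C(F)(F)F>>O=[C:8]=[CH:5]/[CH:6]=[C:1](/F)C(F)(F)F`, what becomes of C8-C1 and of the bonds next to it, C8-C5, C5-C6 and C6-C1?

As drawn, from left to right, this step is an electrocyclic ring opening of a cyclobutenone to a vinylketene.

Good question; let us take the bonds one at a time. C8-C1 breaks, and the drawing shows no new bond between atoms that were apart on the left. Now look at the reactant on the left. It holds a four-membered ring with one double bond inside the ring. Going round, the ring atoms are C8, C5, C6 and C1. C8 is the carbonyl carbon, C5 and C6 each carry one hydrogen and share the ring double bond, and C1 carries a fluorine atom and a trifluoromethyl group. C1 is a stereocentre as drawn. On the right stands an open chain of those same four carbons, with the oxygen at one end. C8-C5 rises to a double bond, and C8 now has two double bonds, one to oxygen and one to C5. C5-C6 drops to a single bond. C6-C1 rises to a double bond, and the drawing gives it a fixed geometry, with C5 trans to the fluorine atom.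

All energies are electronic energies in the gas phase; reaction energies are differences between the reactant and the product, each at its lowest located minimum; the two levels differ in how the energy is computed, not in the structures: the geometries are those of B3LYP-D3(BJ)/def2-SVP. The reaction energy of this step is -6.8 kcal/mol at B3LYP-D3(BJ)/def2-SVP, -8.2 kcal/mol at B3LYP-D3(BJ)/def2-TZVP; that is a shift of -1.4 kcal/mol. For this class (919 counted steps), the shift has a median of -1.8 kcal/mol, eight of ten from -2.9 kcal/mol to -0.7 kcal/mol; this step is among those counted and lies inside that span. On a further step of the class, its reaction energy at B3LYP-D3(BJ)/def2-SVP less 1.8 kcal/mol stands for the one at B3LYP-D3(BJ)/def2-TZVP; 1.1 kcal/mol is the margin, as far as that span reaches from the median; what the margin covers is the shift's spread among the counted steps, not the error of either level. Worked on this step, -6.8 kcal/mol less 1.8 kcal/mol makes -8.6 kcal/mol, where B3LYP-D3(BJ)/def2-TZVP gives -8.2 kcal/mol; the two values lie 0.4 kcal/mol apart, inside the margin.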